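Read from the left of `C/[CH:5]=[CH:9]/[CH2:1][CH2:7]/[CH:8]=[CH:3]/C1OCCO1>>C[C@@H:5]([CH:9]=[CH2:1])[C@H:3](C1OCCO1)[CH:8]=[CH2:7]`, a methyl group sits on C5 and a dioxolane ring sits on C3, attached through the ring carbon that carries both oxygens. The step drawn here, read from left to right, is a Cope rearrangement. The reactant is an open chain with two double bonds, C5-C9 and C8-C3, both drawn trans. Between them lie two methylene groups, C1 and C7, joined by the single bond C1-C7. C5 and C3 are the outer ends of these double bonds, and each bears one hydrogen beside its group. C9 and C8 each bear one hydrogen as well, and C1 and C7 carry only hydrogen beyond the chain. The two oxygens stand one carbon away from C3, and neither is bonded to C3 itself.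

One bond forms: C5-C3 joins the two outer ends. One bond breaks: C1-C7 is lost. C5-C9 drops to a single bond, and C8-C3 drops to a single bond. C9-C1 rises to a double bond, and C7-C8 rises to a double bond. At the saddle point C5, C9, C1, C7, C8 and C3 form a ring of six atoms, in a boat shape.

In the product the new bond C5-C3 links two neighbouring stereocentres, each drawn with a defined configuration. C5 now bears a hydrogen, the methyl group and a vinyl group made of C9 and C1. C3 now bears a hydrogen, the dioxolane ring and a vinyl group made of C8 and C7.

Counted from the reactant at its lowest located minimum: electronic energies, gas phase, geometries from B3LYP-D3(BJ)/def2-SVP throughout. From M06-2X/def2-TZVP to ωB97M-V/def2-TZVP this step's barrier goes from 48.0 kcal/mol to 49.6 kcal/mol: by +1.6 kcal/mol. In its class, 506 steps computed alike, the same change comes to +2.2 kcal/mol in the median and to between +1.8 kcal/mol and +2.8 kcal/mol in eight of ten: this step lies under the lower end of that span. What to allow for on a next step of this class computed alike: 0.6 kcal/mol around the barrier at M06-2X/def2-TZVP with the class's median added, as in eight of ten or more of these steps. Held against this step: the sum, 50.2 kcal/mol, lies 0.6 kcal/mol from the barrier at ωB97M-V/def2-TZVP, 49.6 kcal/mol: inside the allowance.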